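The structures as drawn are these: `C1[C@H]([C@@H]2/C(=N/OC(C)(C)C)C[N:5](C2)C1)c1ccc(cc1)Cl.C[CH2:8][Br:2]>>CC(C)(C)O/N=C1\C[N@+:5]2([CH2:8]C)CC[C@@H](c3ccc(Cl)cc3)[C@H]1C2.[Br-:2]`. N5 is the ring-junction nitrogen of the bicyclic substrate, and it bears three methylene carbons and no hydrogen. One of these methylene carbons is bonded to the carbon of a carbon-nitrogen double bond, whose nitrogen carries a tert-butoxy group through oxygen. The second is joined to a further methylene, and that one to the ring carbon bearing the para-chlorophenyl group. The third is bonded to the ring carbon that links those two branches. In the bromoethane, C8 carries Br2, a methyl group and two hydrogens.

Two bonds change: N5-C8 forms and C8-Br2 breaks. In the product N5 bears four carbons and a formal positive charge, and Br2 is a bromide anion. As drawn, the step is an SN2 attack on an alkyl halide by a tertiary amine.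

The drawings leave several questions open. How long are the two changing bonds at the saddle point? How are N5, C8 and Br2 arranged there? How far has each bond changed, and which partner gives up electrons?

Two distances give the scale: a C8-Br2 distance of 1.96 Å at the path's start and an N5-C8 distance of 1.50 Å at the end of the path. Between these stands a structure with N5-C8 at 1.97 Å and C8-Br2 at 2.50 Å in the transition structure. The three reacting atoms form an angle N5-C8-Br2 of 163° in the transition structure.

For the extent of bonding, GFN2-xTB provided the Wiberg bond orders and the charges. The calculation shows N5-C8 with a bond order of 0.36 at the saddle and C8-Br2 with a bond order of 0.53. As for the electrons, the substrate has given up charge at the transition state, and the bromoethane has taken up charge at the saddle point.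

How high is the step? For its height, barriers count from the two partners' complex, in gas-phase electronic energy, save where noted. OrbMol v2 (a neural network potential) yielded both energies and geometries. The computation gives a barrier of 26.8 kcal/mol. A single initial conformer stands behind the barrier. The potential mimics ωB97M-V with def2-TZVPD.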